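Look at the two reactants as they are drawn, and let us read them together. The acid is `C#[C:4][C:1](=O)O`: the carboxyl carbon C1 carries the carbonyl oxygen and the hydroxyl group, and it is bonded to C4, one carbon of a terminal triple bond. The allene is `C=[C:7]=[C:2](C)C`: C7 is the middle carbon of the cumulated pair of double bonds, C2 bears two methyl groups, and the other neighbour of C7 is an unlabelled methylene end.

What has to change? In both channels C1-C4 breaks, and the two fragments of the acid add to C2 and C7. In the drawn structures C2-C7 drops to a single bond. The reacting atoms form a ring of four atoms at each transition state. Where is the fork? It is in the orientation. In channel 2, written `C#[C:4][C:1](=O)O.C=[C:7]=[C:2](C)C>>C#[C:4][C:2](C)(C)[C:7](=C)[C:1](=O)O`, C2-C4 forms and C7-C1 forms, which gives `C#CC(C)(C)C(=C)C(=O)O`. In channel 1, written `C#[C:4][C:1](=O)O.C=[C:7]=[C:2](C)C>>C#[C:4][C:7](=C)[C:2](C)(C)[C:1](=O)O`, C2-C1 forms and C7-C4 forms, which gives `C#CC(=C)C(C)(C)C(=O)O`.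

What would you say with the structures alone before you? The forecaster reasoned that C1 would act as the electrophilic end of the acid and C4 as an acetylide-like nucleophile once its bond to C1 loosens. It reasoned that C7 would be the nucleophilic site of the allene, because attack there should put positive character on C2, where the two methyl groups could support it. The forecaster argued that pairing C1 with C7 and C4 with C2 would be the natural match, and that the carboxyl group should find room at C7 while the slim alkyne unit would take the quaternary position. The forecaster expected that channel 2 would have the lower barrier, by a gap of several units.

Before any energy, the convention: energies are given in electronic energy at B3LYP-D3/TZVP in the gas phase, unless something else is named, and a barrier is counted from the separate reactants, each as the data set optimised it on its own. The energies are the RGD1 data set's own, at B3LYP-D3/TZVP; the set assigned each saddle point to its reaction with a trained classifier and reports no path followed from any of them at a DFT level; bond orders and charges are ours, at B3LYP-D3(BJ)/def2-SVP on the data set's geometries. On the ranking of the two channels, the blind forecast that channel 2 would have the lower barrier holds: the barrier in electronic energy at B3LYP-D3/TZVP in the gas phase (above the separate reactants, each as the data set optimised it on its own) on channel 2, 59.5 kcal/mol, is lower than that on channel 1, 71.4 kcal/mol. As to the size of the difference, the blind forecast of 6.0 kcal/mol for the gap by which channel 2 would lie below the other, both barriers taken in electronic energy at B3LYP-D3/TZVP in the gas phase (above the separate reactants, each as the data set optimised it on its own), came out 5.9 kcal/mol too small.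

Stated for the pair, channel 2 has the lower barrier of the two channels told here, and the barrier in electronic energy at B3LYP-D3/TZVP in the gas phase (above the separate reactants, each as the data set optimised it on its own) of channel 2 lies 11.9 kcal/mol below that of channel 1. Turn next to the two product sides: the reaction energy in electronic energy at B3LYP-D3/TZVP in the gas phase (between the molecules of the two sides, each as the data set optimised it on its own) on channel 2, -34.3 kcal/mol, is higher than that on channel 1, -36.4 kcal/mol.

Now set the two saddle points side by side. A word on the quantities used here: the charges are IAO charges and the bond orders are of Wiberg's kind, in the IAO basis, at B3LYP-D3(BJ)/def2-SVP on the data set's geometries. What do the two share? In the calculation the transition state is central in both channels, and the two channels are about the same in the mean share of their change in bond order that the three forming and breaking bonds have made and the synchronicity, all at the transition state. Which forming bond has changed by the greater share in each picture? At the transition state of channel 2, C7-C1 is further along than C2-C4, and at the transition state of channel 1, C7-C4 is less advanced than C2-C1. You see that in each case the bond in question is the one to the carboxyl carbon C1. Set against the breaking bond, at the transition state of channel 2, C1-C4 is less advanced than C7-C1, while at the transition state of channel 1, C2-C1 is further along than C1-C4.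

Where do the charges differ? On the acid carbons the optimised saddle points show a charge of 0.46 e on C1 at the transition state of channel 2 and a charge of 0.47 e on C1 at the transition state of channel 1. The allene carbons are the place to look. For the carbon with the two methyl groups, the charge on C2 at the transition state of channel 2, 0.26 e, is more positive than that at the transition state of channel 1, -0.02 e. For the middle carbon of the allene, the charge on C7 at the transition state of channel 2, -0.03 e, is more negative than that at the transition state of channel 1, 0.23 e. Does the charge on C7 go along with the barrier here? In this pair the lower barrier in electronic energy at B3LYP-D3/TZVP in the gas phase goes with the more negative charge on C7 at the transition state.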